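What could the forecaster see? It had the structures and the bonds that change, and it had no number from any calculation. The reaction it saw is `c1(Cl)c(CN2C(=O)[C@@H]3[CH:7]=[C:1]([O:6][CH2:9][CH:2]=[CH2:5])C(N3[C@@H]2N(C)C)=O)ccc(c1)Cl>>Clc1cc(Cl)ccc1CN1[C@H](N2C([C:1]([C@@H:7]([C@H]2C1=O)[CH2:5][CH:2]=[CH2:9])=[O:6])=O)N(C)C`. The reaction is the Claisen rearrangement of an allyl enol ether.

What can anyone read off these drawings? In the reactant O6 links C1 to C9, and C1 is doubly bonded to C7. C5-C7 forms and C9-O6 breaks. C1-C7 and C5-C2 drop to a single bond, while O6-C1 and C2-C9 rise to a double bond. The drawings give neither the height of the saddle point nor the lengths of the two changing bonds there.

The forecaster reasoned that the lactam carbonyl at C1 should help because an acceptor there would stabilize a polarized, loosened transition state. It thought that the alkene in a fused five-membered ring should repay some of its cost once C7 was saturated. Against this, the forecaster expected the substituted ring carbon C7 to resist approach. It also expected a cost from losing the conjugation of the enol ether with the lactam, and it judged the adjacent dicarbonyl of the product to be unfavourable. On balance the forecaster expected the helps to outweigh the costs by a modest margin.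

For the lengths, the forecaster expected bond breaking to be further along than bond making. It reasoned that the acceptor should reinforce this dissociative character. It expected C9-O6 to be much stretched beyond a normal ether bond. It expected C5-C7 to remain long, since the ring carbon and the loose allyl fragment should delay bonding.

What does the calculation say? For the energies, the zero is the minimum on the reactant side, with gas-phase electronic energy. Both energies and geometries are those of OrbMol v2, a neural network potential.

How do the two sides of the step compare? This step carries a -14.1 kcal/mol reaction energy, from start to end of the path. And how high is the saddle point? The climb comes out as a 31.2 kcal/mol barrier. The blind forecast of 27.0 kcal/mol for the barrier lay 4.2 kcal/mol too low. The path was followed from a single starting conformer.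

How far have the bonds changed? For this question, the Wiberg bond orders were computed with GFN2-xTB. For the bonds whose drawn order changes, the calculation reports a bond order of 1.38 for C1-C7 at the saddle and a bond order of 1.43 for O6-C1. Beside them stand a bond order of 1.41 for C2-C9 and a bond order of 1.51 for C5-C2.

What of the new bond? The optimised structures put C5-C7 at 1.53 Å at the path's end. Next to that stands C5-C7 at 2.19 Å at the saddle point, with a bond order of 0.36 for C5-C7. The guess of 2.30 Å for C5-C7 lay 0.11 Å too long.

And the bond that breaks? The computed geometry has C9-O6 at 1.45 Å in the path's first minimum. Beside it stands C9-O6 at 1.93 Å in the transition state, with a bond order of 0.41 for C9-O6. The guess of 2.02 Å for C9-O6 came out 0.09 Å too long. The potential approximates ωB97M-V/def2-TZVPD. The energy of the saddle point was lowered by three tenths of a kcal/mol, to agree with DFT on like steps.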